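The ring in which the bonds change has five atoms at the saddle point of `CC[N:1]=[N+:3]=[N-:5].CN(C)[C:8]#[C:4]C>>CC[n:1]1[n:3][n:5][c:8](N(C)C)[c:4]1C`: N1, N3 and N5 come from `CC[N:1]=[N+:3]=[N-:5]`, and C4 and C8 come from `C[C:4]#[C:8]N(C)C`. As drawn, from left to right, this step is a 1,3-dipolar cycloaddition of an azide to an alkyne. Along the drawn chain, N1 carries the ethyl group, N3 stands in the middle and N5 is the open end. Across the triple bond, C4 carries the methyl group and C8 the dimethylamino group. Two bonds form, N1-C4 and N5-C8. The product as drawn is a five-membered ring bearing the ethyl group on N1, the methyl group on C4 and the dimethylamino group on C8.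

The saddle point and the minima on both sides were optimised at B3LYP-D3(BJ)/def2-SVP in the gas phase, and every other level discussed here is a single point on those structures. Three questions are open. How high is the barrier at the geometry's own level? What does each of the other levels give for this saddle point? How far does each of those barriers lie from the first one?

Energies are given in electronic energy at B3LYP-D3(BJ)/def2-SVP in the gas phase and a barrier is counted from the complex of the two partners, unless something else is named. For the geometry's own level, the calculation gives a 24.0 kcal/mol barrier in electronic energy above the complex of the two partners at B3LYP-D3(BJ)/def2-SVP in the gas phase. Keeping the structures in place, the first single point yields a 23.7 kcal/mol barrier in electronic energy above the complex of the two partners at B3LYP/6-31G(d)//B3LYP-D3(BJ)/def2-SVP in the gas phase. The second one, on the same saddle point and minima, yields a 25.7 kcal/mol barrier in electronic energy above the complex of the two partners at B3LYP-D3(BJ)/def2-TZVP//B3LYP-D3(BJ)/def2-SVP in the gas phase. A further functional enters with a 27.3 kcal/mol barrier in electronic energy above the complex of the two partners at M06-2X/6-31G(d)//B3LYP-D3(BJ)/def2-SVP in the gas phase. The same functional with its other basis set comes out at a 30.7 kcal/mol barrier in electronic energy above the complex of the two partners at M06-2X/def2-TZVP//B3LYP-D3(BJ)/def2-SVP in the gas phase. The last of the single points stands at a 24.1 kcal/mol barrier in electronic energy above the complex of the two partners at PBE0-D3(BJ)/def2-SVP//B3LYP-D3(BJ)/def2-SVP in the gas phase.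

Now the reaction energies, level by level in that order. The geometry's own level has a reaction energy that comes to -69.4 kcal/mol in electronic energy between the minima at the two ends of the path at B3LYP-D3(BJ)/def2-SVP in the gas phase. The single points begin with a reaction energy that comes to -69.2 kcal/mol in electronic energy between the minima at the two ends of the path at B3LYP/6-31G(d)//B3LYP-D3(BJ)/def2-SVP in the gas phase. Next comes a reaction energy that comes to -63.5 kcal/mol in electronic energy between the minima at the two ends of the path at B3LYP-D3(BJ)/def2-TZVP//B3LYP-D3(BJ)/def2-SVP in the gas phase. The calculation then has a reaction energy that comes to -75.7 kcal/mol in electronic energy between the minima at the two ends of the path at M06-2X/6-31G(d)//B3LYP-D3(BJ)/def2-SVP in the gas phase. After it stands a reaction energy that comes to -68.7 kcal/mol in electronic energy between the minima at the two ends of the path at M06-2X/def2-TZVP//B3LYP-D3(BJ)/def2-SVP in the gas phase. The series closes with a reaction energy that comes to -78.9 kcal/mol in electronic energy between the minima at the two ends of the path at PBE0-D3(BJ)/def2-SVP//B3LYP-D3(BJ)/def2-SVP in the gas phase.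

That leaves the third question, taken against the geometry's own level and once more in the same order of levels. To begin with, in electronic energy in the gas phase, the change from B3LYP-D3(BJ)/def2-SVP to B3LYP/6-31G(d)//B3LYP-D3(BJ)/def2-SVP moves the barrier, counted from the complex of the two partners, by 0.3 kcal/mol: the two values count as about the same. For the next single point, in electronic energy in the gas phase, the change from B3LYP-D3(BJ)/def2-SVP to B3LYP-D3(BJ)/def2-TZVP//B3LYP-D3(BJ)/def2-SVP raises the barrier, counted from the complex of the two partners, by 1.7 kcal/mol. With the third, in electronic energy in the gas phase, the change from B3LYP-D3(BJ)/def2-SVP to M06-2X/6-31G(d)//B3LYP-D3(BJ)/def2-SVP raises the barrier, counted from the complex of the two partners, by 3.3 kcal/mol. With the fourth, in electronic energy in the gas phase, the change from B3LYP-D3(BJ)/def2-SVP to M06-2X/def2-TZVP//B3LYP-D3(BJ)/def2-SVP raises the barrier, counted from the complex of the two partners, by 6.7 kcal/mol. For the last of the five, in electronic energy in the gas phase, the change from B3LYP-D3(BJ)/def2-SVP to PBE0-D3(BJ)/def2-SVP//B3LYP-D3(BJ)/def2-SVP moves the barrier, counted from the complex of the two partners, by 0.1 kcal/mol: the two values count as about the same.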